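Take the ring of reacting atoms in `C/[CH:1]=[CH:5]\[CH:4]=[CH2:8].COC(=O)C[CH:6]=[O:3]>>COC(=O)C[C@@H:6]1[C@@H:1](C)[CH:5]=[CH:4][CH2:8][O:3]1`: at the saddle point it has six members, C1, C5, C4, C8, O3 and C6. The step drawn here, read from left to right, is a hetero-Diels-Alder reaction of a diene with a heterodienophile. The structures come before any energy. The diene carries a methyl group on C1, and C6 of the aldehyde carries the side chain with the ester group. C1-C6 forms between the two molecules, and C8-O3 forms to close the product ring, which has six members as drawn. C6-O3 drops to a single bond, as do C1-C5 and C4-C8, while C5-C4 rises to a double bond.

What has to be known before a barrier for this step can mean anything? The level behind it. The saddle point and the minima on both sides were optimised at B3LYP-D3(BJ)/def2-SVP, and every other level below is a single point on those structures. How far does the barrier of this one saddle point depend on the level? And how far does the reaction energy? Energies are given in electronic energy at B3LYP-D3(BJ)/def2-SVP in the gas phase and a barrier is counted from the separated molecules, unless something else is named.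

What does a change of basis set alone do to the barrier? Set against B3LYP-D3(BJ)/def2-SVP, B3LYP-D3(BJ)/6-31G(d)//B3LYP-D3(BJ)/def2-SVP moves the barrier, counted from the separated molecules, by 0.8 kcal/mol: the two values count as about the same; both barriers are in electronic energy in the gas phase. The next level differs from the reference in both functional and basis set. What does it do? Set against B3LYP-D3(BJ)/def2-SVP, M06-2X/6-31G(d)//B3LYP-D3(BJ)/def2-SVP raises the barrier, counted from the separated molecules, by 1.3 kcal/mol; both barriers are in electronic energy in the gas phase. Now keep the basis set of the geometry and exchange only the functional: what is the effect? Set against B3LYP-D3(BJ)/def2-SVP, PBE0-D3(BJ)/def2-SVP//B3LYP-D3(BJ)/def2-SVP lowers the barrier, counted from the separated molecules, by 1.9 kcal/mol; both barriers are in electronic energy in the gas phase. The last level again differs in both functional and basis set. What happens there? Set against B3LYP-D3(BJ)/def2-SVP, ωB97X-D/6-311+G(d,p)//B3LYP-D3(BJ)/def2-SVP raises the barrier, counted from the separated molecules, by 6.0 kcal/mol; both barriers are in electronic energy in the gas phase.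

A shift still leaves the height itself open. How high does the saddle point stand at each level? Level after level on the same structures (the saddle point and the minima on both sides, from B3LYP-D3(BJ)/def2-SVP), the barrier in electronic energy above the separated molecules in the gas phase reads 21.6 kcal/mol at B3LYP-D3(BJ)/def2-SVP, 20.8 kcal/mol at B3LYP-D3(BJ)/6-31G(d), 22.9 kcal/mol at M06-2X/6-31G(d), 19.7 kcal/mol at PBE0-D3(BJ)/def2-SVP and 27.6 kcal/mol at ωB97X-D/6-311+G(d,p).

What separates the two ends of the path, then, with the same levels taken in the same order? For the geometry's own level, the calculation returns a reaction energy that comes to -27.7 kcal/mol between the separate, relaxed molecules of the two sides, in electronic energy at B3LYP-D3(BJ)/def2-SVP in the gas phase. With the basis set exchanged comes a reaction energy that comes to -27.6 kcal/mol between the separate, relaxed molecules of the two sides, in electronic energy at B3LYP-D3(BJ)/6-31G(d)//B3LYP-D3(BJ)/def2-SVP in the gas phase. Next stands a reaction energy that comes to -34.8 kcal/mol between the separate, relaxed molecules of the two sides, in electronic energy at M06-2X/6-31G(d)//B3LYP-D3(BJ)/def2-SVP in the gas phase. After that the calculation has a reaction energy that comes to -35.8 kcal/mol between the separate, relaxed molecules of the two sides, in electronic energy at PBE0-D3(BJ)/def2-SVP//B3LYP-D3(BJ)/def2-SVP in the gas phase. The list closes with a reaction energy that comes to -27.2 kcal/mol between the separate, relaxed molecules of the two sides, in electronic energy at ωB97X-D/6-311+G(d,p)//B3LYP-D3(BJ)/def2-SVP in the gas phase.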